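`C[C:6](=[CH2:9])[CH3:7].[NH:2]=[CH2:3]`

C6 of isobutene carries two methyl groups and a methylene end, C9, tied to it by the double bond; one of those methyl carbons is C7, and H7 is one of its three hydrogens. In methanimine, C3 is a methylene end double-bonded to N2, and N2 bears one hydrogen of its own. No carbon group sits on C3 or N2, and neither molecule carries a formal charge. The reaction as drawn is `C[C:6](=[CH2:9])[CH3:7].[NH:2]=[CH2:3]>>C[C:6]([CH2:9][CH2:3][NH2:2])=[CH2:7]`. Its class: steps of two public data sets, computed anew, in which bonds between the same elements form, break and change their order in the same pattern.

Two bonds form and one breaks. C7-H7 breaks and N2-H7 forms, which carries H7 from the methyl carbon of isobutene over to the nitrogen of methanimine. C3-C9 forms in the same step, a new carbon-carbon bond between the two methylene ends. Three bonds change their order as drawn: C6-C9 drops to a single bond, C3-N2 drops to a single bond, and C7-C6 rises to a double bond. At the saddle point the reacting atoms form a ring of six atoms: N2, C3, C9, C6, C7 and H7. The other methyl group on C6 bears no label and takes no part in any of these changes. In the product, `[CH2:7]=[C:6](C)[CH2:9][CH2:3][NH2:2]`, N2 is the nitrogen of a primary amine with two hydrogens, C3 and C9 are the two methylene groups of the new chain linking it to C6, and C7 is the methylene end of the alkene.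

Counted from the separated molecules: electronic energies, gas phase, geometries from B3LYP-D3(BJ)/def2-SVP throughout. 26.4 kcal/mol at B3LYP/def2-SVP, 20.9 kcal/mol at B3LYP-D3(BJ)/def2-SVP: this step's barrier moves by -5.5 kcal/mol between the two. Among the 52 steps of its class computed alike the median move is -6.9 kcal/mol; between -8.7 kcal/mol and -5.7 kcal/mol lie eight of ten: this step lies over the upper end of that span. What to allow for on a next step of this class computed alike: 1.8 kcal/mol around the barrier at B3LYP/def2-SVP with the class's median added, as in eight of ten or more of these steps. This step's own sum, 19.5 kcal/mol, misses its barrier at B3LYP-D3(BJ)/def2-SVP by 1.4 kcal/mol: within the allowance; that allowance is the span's longer side: a step can lie beyond the nearer end of the span and within the allowance; taken as it is, the barrier at B3LYP/def2-SVP misses that at B3LYP-D3(BJ)/def2-SVP by 5.5 kcal/mol; this step is one of the 52 steps counted.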